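Put yourself in the forecaster's seat. It could see the two structures, the bonds that change, the level and the medium, and you should picture it with exactly that in hand. It could see no number of the calculation, neither an energy nor a distance. So start where it started, with the drawing: `C[C:7]#[N+:2][S-:6].c1coc([C:1]2=[CH:3]CCC2)n1>>C[C:7]1=[N:2][S:6][C@@H:3]2CCC[C@:1]12c1ncco1`.

The step drawn here, read from left to right, is a 1,3-dipolar cycloaddition of a nitrile sulfide to an alkene.

Partner A is `C[C:7]#[N+:2][S-:6]`, which bears N2, S6 and C7, and partner B is `[CH:3]1=[C:1](c2ncco2)CCC1`, which bears C1 and C3.

What can you read off? In partner A, C7 carries the methyl group, and N2 stands between C7 and S6. In partner B, C1 and C3 are the two ends of the ring double bond. C1 bears the oxazole ring, and C3 carries one hydrogen. Two bonds form, C7-C1 and S6-C3, while C1-C3 drops to a single bond and C7-N2 drops from a triple to a double bond.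

Now the forecast. The forecaster reasoned that C1 becomes quaternary and that this should keep the C7-C1 contact relatively long at the transition state. It judged that S6-C3 should be long as well because sulfur is a large third-row atom. How high is the climb? The forecaster argued that partner A should be a reactive dipole and that the ring on C1 should activate the alkene as an acceptor. It reasoned that the trisubstituted alkene and the lost conjugation at C1 would add to the cost. And what of the look of the saddle point? The forecaster expected a strongly exothermic step, but it judged the transition state to be central given the bond shortening it pictured there.

Now turn to the calculation. The path has a single stage, and the saddle point shows a single imaginary frequency of 383i cm-1.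

How long is the carbon contact? The optimised structure has C7-C1 at 2.28 Å at the transition state, and the path runs on to C7-C1 at 1.54 Å at the product end of the path.

The blind forecast of 2.25 Å for C7-C1 at the transition state came out 0.03 Å too short, which counts as a hit.

And the sulfur contact? Here you find S6-C3 at 2.57 Å, and the path runs on to S6-C3 at 1.86 Å at the product end of the path.

The blind forecast of 2.45 Å for S6-C3 at the transition state came out 0.12 Å too short, which counts as a hit.

Lengths alone give you no scale for progress, so bring in bond orders. The bond orders are of Wiberg's kind, in the IAO basis and the charges are IAO charges, at B3LYP-D3(BJ)/def2-SVP. The bond order of C7-C1 at the transition state, 0.27, is smaller than that of S6-C3, 0.34. Among the old bonds, the saddle point carries C7-N2 with a bond order of 2.19 at the transition state and C1-C3 with a bond order of 1.46. The imaginary mode divides the motion this way: C7-C1 makes up 74% of the stretching of the two forming bonds in the imaginary mode, and S6-C3 makes up 26% of the stretching of the two forming bonds in the imaginary mode. Where does that place the saddle point on the path? C7-C1 has made 28% of its change in bond order at the transition state, and S6-C3 has made 35% of its change in bond order. The two forming bonds have made 32% of their change in bond order on average.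

The blind forecast that the transition state would be central does not hold: the saddle point is early.

Which way does charge travel? The frontier orbitals come next: the gap from the HOMO of partner A to the LUMO of partner B at B3LYP-D3(BJ)/def2-SVP, 4.6 eV, is smaller than the gap from the HOMO of partner B to the LUMO of partner A at B3LYP-D3(BJ)/def2-SVP, 5.9 eV. Partner A has given up 0.07 e of charge at the transition state, and partner B has taken up 0.07 e of charge at the transition state. Atom by atom, partner A shows S6 with a charge of -0.15 e at the reactant end of the path, and then S6 with a charge of 0.03 e at the transition state.

That leaves the energies, and you need their convention. Barriers are counted from the complex of the two partners; unless something else is named they are given in electronic energy, in the gas phase, at ωB97M-V/def2-TZVP//B3LYP-D3(BJ)/def2-SVP. Between the two ends, the calculation places a -39.8 kcal/mol reaction energy in electronic energy between the minima at the two ends of the path at ωB97M-V/def2-TZVP//B3LYP-D3(BJ)/def2-SVP in the gas phase. And the climb itself? Keeping the structures of the saddle point and of the minima on both sides as B3LYP-D3(BJ)/def2-SVP gave them, the barrier in electronic energy above the complex of the two partners in the gas phase is 13.2 kcal/mol at B3LYP-D3(BJ)/def2-SVP, 15.5 kcal/mol at M06-2X/6-311+G(d,p), 15.7 kcal/mol at M06-2X/6-31G(d), 12.1 kcal/mol at PBE0-D3(BJ)/def2-TZVP and 15.0 kcal/mol at ωB97M-V/def2-TZVP.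

The blind forecast of 20.0 kcal/mol for the barrier in electronic energy above the complex of the two partners at ωB97M-V/def2-TZVP//B3LYP-D3(BJ)/def2-SVP in the gas phase came out 5.0 kcal/mol too high.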